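In `C/[N:6]=[N+:3](\C)[N-:5]C(=O)CC#N.Br[C:1]#[CH:8]>>C[N:6]1[N:3](C)[N:5](C(=O)CC#N)[C:1](Br)=[CH:8]1` the bonds to be made are N6-C8 and N5-C1, and the drawing shows no bond broken outright. The step drawn here, read from left to right, is a 1,3-dipolar cycloaddition of an azimine to an alkyne. The azimine `C/[N:6]=[N+:3](\C)[N-:5]C(=O)CC#N` is an open chain of three nitrogens, N6, N3 and N5. N6 carries a methyl group and is double-bonded to N3, which bears the formal positive charge and a second methyl group. N5, at the other end of the chain, bears the formal negative charge and an acyl group, whose carbonyl carbon is joined to a methylene carrying the cyano group. The alkyne `[CH:8]#[C:1]Br` has bromine on C1 and hydrogen on C8. The product `C[N:6]1[CH:8]=[C:1](Br)[N:5](C(=O)CC#N)[N:3]1C` is a single molecule with a five-membered ring of N6, N3, N5, C1 and C8: three adjacent nitrogens and two adjacent carbons. N6-N3 drops to a single bond, and C8-C1 drops to a double bond, the one double bond of the ring. The formal charges on N3 and N5 are gone, and each ring nitrogen has three single bonds. Bromine-bearing C1 is bonded to acyl-bearing N5, and hydrogen-bearing C8 to methyl-bearing N6. N3, in the middle of the chain, has no bond to either carbon. The two levels differ in how the energy is computed, not in the structures: the geometries are those of B3LYP-D3(BJ)/def2-SVP; by reaction energy is meant the difference between the separate, relaxed molecules of the two sides; all energies are electronic energies in the gas phase. This step's reaction energy is -63.2 kcal/mol at B3LYP-D3(BJ)/def2-SVP and -54.9 kcal/mol at B3LYP-D3(BJ)/def2-TZVP: the reaction energy shifts by +8.3 kcal/mol. Over 413 counted steps of this class, the median shift is +9.5 kcal/mol and eight of ten fall between +7.8 kcal/mol and +11.4 kcal/mol; this step is among those counted and lies inside that span. For a further step of this class, add 9.5 kcal/mol to its reaction energy at B3LYP-D3(BJ)/def2-SVP to estimate the one at B3LYP-D3(BJ)/def2-TZVP, allowing 1.9 kcal/mol (how far that span reaches from its median); what the margin covers is the shift's spread among the counted steps, not the error of either level. For this step the rule yields -63.2 kcal/mol plus 9.5 kcal/mol, that is -53.7 kcal/mol, where B3LYP-D3(BJ)/def2-TZVP gives -54.9 kcal/mol; the two values lie 1.2 kcal/mol apart, inside the margin.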